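`[N:7]1(CCC(c2ccccc2)CC1)C[C@H](CC)OC(=O)C.[CH3:9][Br:8]`

Two bonds concern you in this step, N7-C9 and C9-Br8; find them in the reaction as drawn: `[N:7]1(CCC(c2ccccc2)CC1)C[C@H](CC)OC(=O)C.[CH3:9][Br:8]>>CC[C@@H](C[N@+:7]1([CH3:9])CC[C@H](c2ccccc2)CC1)OC(C)=O.[Br-:8]`. N7-C9 forms and C9-Br8 breaks. What can you read off the two sides? On the left, N7 is a ring nitrogen bonded to three carbons, and C9 is the methyl carbon of the bromomethane. On the right, N7 bears four carbons and a formal positive charge, and Br8 stands alone as the bromide. In kind, the step is a substitution of halide by a tertiary amine.

Now for the questions to put to this step. How high is its barrier? In which kind of energy do you quote it? From which zero do you count it? One saddle point can carry several numbers, and each of them is correct.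

Before any number, fix the terms: barriers start from the separate molecules, as gas-phase electronic energy, if nothing else is said. A neural network potential named OrbMol v2 provided energies and coordinates. How high, then? The calculation gives the step a barrier of 19.8 kcal/mol in electronic energy above the separate molecules. The path began from one initial conformer.

Next, the kind of energy: what happens when you leave the bare electronic energy for free energy? You need one term for that. Low modes after Grimme means that each vibration's entropy lies between that of a harmonic oscillator and that of a free rotor, the softer the vibration the closer to the rotor, while zero-point energy and enthalpy stay harmonic. Free energy (298 K, 1 atm, low modes after Grimme) instead of electronic energy lifts the barrier counted from the isolated molecules by 13.7 kcal/mol. Free energy gives this step a barrier of 33.5 kcal/mol in free energy above the isolated molecules.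

Last, the zero. Where does the count begin? Two partners offer two zeros, and so far you have used the separate molecules. Returning to electronic energy, counting from the complex of both partners instead of the isolated molecules puts 6.0 kcal/mol on the electronic barrier. The same saddle point has a barrier of 25.8 kcal/mol in electronic energy above the complex of both partners. In free energy it has a barrier of 27.7 kcal/mol in free energy above the partners' complex. The potential approximates ωB97M-V/def2-TZVPD.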